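`COc1ccccc1[B@@H-:7](C)[N+:3](C)=[CH2:8]>>COc1ccccc1[B:7](C)[N:3](C)[CH3:8]`

`C[B@@H-:7](C1OCCO1)[N+:3](C)=[CH2:8]>>C[B:7](C1OCCO1)[N:3](C)[CH3:8]`

Each of the two reactions drawn here, read from left to right, is a hydride shift from boron to carbon in the Lewis adduct of a borane and an imine.

In the 2-methoxyphenyl member and the 1,3-dioxolan-2-yl member alike, the reacting core is the same. Boron B7 is four-coordinate and carries a formal negative charge; its substituents are a methyl group, the hydrogen H7, the nitrogen N3 and the group that differs between the members. N3 carries a formal positive charge and a methyl group, and a double bond joins it to the methylene carbon C8. In both members, H7-C8 forms, B7-H7 breaks and C8-N3 drops to a single bond. H7 ends on C8, which becomes a methyl group on N3. The changed group stands directly on B7, an atom that loses a bond in the reaction. In the 2-methoxyphenyl member it is a benzene ring joined to B7 through one ring carbon, with a methoxy group on the neighbouring ring carbon. In the 1,3-dioxolan-2-yl member it is a five-membered ring of three carbons and two oxygens, attached through the carbon between the two oxygens. The products are neutral: B7 is three-coordinate, bearing its methyl group, the changed group and N3, and N3 carries two methyl groups.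

Each structure is optimised at B3LYP-D3(BJ)/def2-SVP, and the harmonic frequencies are computed on it at the same level; a barrier means, for both members, the height above the reactant at its lowest located minimum; the barriers are given at B3LYP-D3(BJ)/def2-SVP, in the gas phase, all of them; a gap is called only where it is larger than 1.0 kcal/mol; 298.15 K and 1 atm, ideal gas, are the conditions of the free energies.

In electronic energy, the 2-methoxyphenyl member has a barrier of 29.6 kcal/mol and the 1,3-dioxolan-2-yl member one of 32.2 kcal/mol; the gap is 2.6 kcal/mol, and the lower barrier is the 2-methoxyphenyl member's.

In free energy the barrier is 29.4 kcal/mol for the 2-methoxyphenyl member and 31.1 kcal/mol for the 1,3-dioxolan-2-yl member; the 2-methoxyphenyl member's is the lower by 1.7 kcal/mol.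

From electronic energy to free energy the 2-methoxyphenyl member's barrier moves by -0.2 kcal/mol and the 1,3-dioxolan-2-yl member's by -1.1 kcal/mol; the gap between the two, counted as the 1,3-dioxolan-2-yl member's barrier less the 2-methoxyphenyl member's, changes from +2.6 kcal/mol to +1.7 kcal/mol, by 0.9 kcal/mol.

Over 130 counted pairs, made of 95 reactions of this class, a single barrier moves by a median of 0.8 kcal/mol, the gap of a pair by a median of 0.6 kcal/mol, signs left aside; eight of ten gaps stay within 1.3 kcal/mol; among the 83 pairs with a called gap in electronic energy the order is the same in free energy for 74, the other way round for none and too close to call for 9; this pair is among those counted.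

When a further pair of the class is taken up, take the gap in electronic energy as the estimate of the gap in free energy, usually to within 1.3 kcal/mol; a barrier by itself moves by 0.8 kcal/mol in the median, more than a gap (0.6 kcal/mol) but less than twice as far; the 1.3 kcal/mol comes from the spread of the gaps' moves and says nothing of the error of the harmonic treatment.

This pair's gap moves by 0.9 kcal/mol, within the allowance of 1.3 kcal/mol; and the order stands: the lower barrier is the 2-methoxyphenyl member's in electronic energy and in free energy.

How often such an estimate holds was counted on some computed cases of the class; for further cases it may hold less often.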